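Bonds to make and break in `CC(=O)[N-:9][N+:1](C)=[CH2:6].CCC[CH:7]=[CH2:4]>>CCC[C@H:7]1[N:9](C(C)=O)[N:1](C)[CH2:6][CH2:4]1`: C6-C4 forms, N9-C7 forms, C6-N1 drops to a single bond, and C4-C7 drops to a single bond. That is the whole list; the carbon-oxygen double bond of the acetyl group and the propyl chain are bystanders.

Start with `[CH2:6]=[N+:1](C)[N-:9]C(C)=O`. Its working part is a chain of three atoms: C6, N1, N9. C6 is a methylene end, double-bonded to N1. N1 bears the formal plus charge and a methyl group. N9 bears the formal minus charge and the acetyl group. The two formal charges cancel, so the molecule is neutral overall. N1 and N9 are joined by a single bond as drawn, and they stay joined.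

Now `[CH2:4]=[CH:7]CCC`, a terminal alkene. C4 is the unsubstituted methylene end. C7 is the inner alkene carbon, with one hydrogen and the propyl chain.

Now the ends: the chain has C6 and N9, the alkene has C4 and C7. The pairing in this reaction is C6 with C4 and N9 with C7, which puts the propyl-bearing carbon next to the acetyl-bearing nitrogen.

The drawn product `CCC[C@@H:7]1[CH2:4][CH2:6][N:1](C)[N:9]1C(C)=O` holds a five-membered ring with two neighbouring nitrogens. Going round it: C7, N9, N1, C6, C4, back to C7. The formal charges are gone: N1 has three single bonds, to its methyl group, to C6 and to N9; N9 has three single bonds, to the acetyl carbon, to N1 and to C7. C6 and C4 end up as neighbouring ring methylenes, and C7 is a stereocentre, drawn as one configuration. The step runs through one saddle point, of endo shape. How high is it?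

Each number in a solvent rests on single points at the gas-phase geometries, in electronic energy at B3LYP-D3(BJ)/def2-SVP, and is set against the gas phase; the barrier is counted from the complex of the two partners; up to 0.5 kcal/mol counts as about the same.

For this endo transition state the calculation gives a barrier of 10.2 kcal/mol in the gas phase.

With the conductor-like model, acetonitrile raises the barrier by 1.0 kcal/mol; toluene raises it by 0.6 kcal/mol.

With SMD, acetonitrile raises the barrier by 0.5 kcal/mol; toluene lowers it by 0.4 kcal/mol: both count as about the same as in the gas phase.

Between the conductor-like model and SMD the barrier differs most for toluene: by 1.0 kcal/mol, SMD's being the lower.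

By charge is meant the IAO charge.

The labelled atoms, as drawn, are the methylene end C6, the nitrogens N1 and N9, and the alkene carbons C4 and C7: at them C6-C4 and N9-C7 form, and C6-N1 and C4-C7 drop to single bonds.

At the transition state the labelled atoms bear 0.19 e less charge, signs aside, than at the reactant end of the path.

Of every 100 steps computed alike whose labelled atoms bear over 0.10 e less charge, signs aside, at the transition state, acetonitrile in the conductor-like model lowers the barrier in 31, leaves it about the same in 36 and raises it in 33: this step is one of the 33 with the higher barrier; in SMD acetonitrile leaves this step's barrier about the same.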